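In `[H]/[N:5]=[C:1](\[NH:7]C)[C:9](N)=[C:2](C)C` and `[H]/[N:5]=[C:1](\[NH2:7])[C:9](N)=[C:2](C)C` the atom N7 stands on C1, the carbon that also carries the double bond to N5. C1 is joined through C9, which bears an amino group, to C2, the alkene carbon with its two methyl groups. The step moves N7 from C1 to C2: the N7-C2 bond forms and the N7-C1 bond breaks. Along the chain, C9-C2 drops to a single bond and C1-C9 rises to a double bond. The products as drawn are `C[NH:7][C:2](C)(C)[C:9](N)=[C:1]=[NH:5]` and `C[C:2](C)([NH2:7])[C:9](N)=[C:1]=[NH:5]`. The two members differ in a single group on N7, a methyl group in one and a hydrogen in the other. This group stands directly on the atom that loses one bond and gains another.

From the structures one would expect N7 to be bonded partially to both C1 and C2 at the transition state and to carry a measure of positive character. The forecaster reasoned that a methyl group on N7 would donate electrons toward that charge and would make the nitrogen a better nucleophile toward C2. It expected better conjugation of the methyl-bearing nitrogen in the reactant to use up some of that gain, and it judged that this correction would trim the advantage without reversing it. The forecaster concluded that the methyl member would have the lower barrier, and it guessed a figure for the gap.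

Unless something else is named, an energy here is an electronic energy at ωB97M-V/def2-TZVP on geometries from B3LYP-D3(BJ)/def2-SVP in the gas phase, and a barrier is counted from the minimum at the reactant end of the path. The blind forecast that the methyl member would have the lower barrier holds: the barrier in electronic energy above the minimum at the reactant end of the path at ωB97M-V/def2-TZVP//B3LYP-D3(BJ)/def2-SVP in the gas phase for the methyl member, 65.6 kcal/mol, is lower than that for the hydrogen member, 67.3 kcal/mol. On the size of the gap, the blind forecast of 1.5 kcal/mol for the gap by which the methyl member would lie below the other, both barriers taken in electronic energy above the minimum at the reactant end of the path at ωB97M-V/def2-TZVP//B3LYP-D3(BJ)/def2-SVP in the gas phase, came out 0.2 kcal/mol too small, which counts as a hit. In the calculation, the barrier in electronic energy above the minimum at the reactant end of the path at ωB97M-V/def2-TZVP//B3LYP-D3(BJ)/def2-SVP in the gas phase of the methyl member lies 1.7 kcal/mol below that of the hydrogen member.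

Now the transition states. In each member four of the five labelled atoms form a ring, and outside it lies the C1-N5 bond, which is drawn double in both reactant and product and changes only in its computed order. Attention goes to the new bond from N7 to C2. C2-N7 at the transition state of the hydrogen member, 1.87 Å, and N7-C2 at the transition state of the methyl member, 1.89 Å, are about the same. For the breaking bond, C1-N7 at the transition state of the hydrogen member, 1.52 Å, and N7-C1 at the transition state of the methyl member, 1.52 Å, are about the same. By bond order is meant the Wiberg bond order in the IAO basis, by charge the IAO charge, at B3LYP-D3(BJ)/def2-SVP. At the transition state of the methyl member, N7-C2 is further along than N7-C1, and at the transition state of the hydrogen member, C2-N7 is further along than C1-N7. Along the path as a whole, the transition state is central in both members.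

On the carbon at the receiving end, the charge on C2 at the transition state of the hydrogen member, 0.20 e, and that at the transition state of the methyl member, 0.18 e, are about the same. At the carbon that N7 leaves, the charge on C1 at the transition state of the hydrogen member, 0.18 e, and that at the transition state of the methyl member, 0.17 e, are about the same. At N7, the atom that carries the changed group, the charge on N7 at the transition state of the methyl member, -0.23 e, is more positive than that at the transition state of the hydrogen member, -0.38 e.

At the far end of the path, the reaction energy in electronic energy between the minima at the two ends of the path at ωB97M-V/def2-TZVP//B3LYP-D3(BJ)/def2-SVP in the gas phase for the methyl member, 28.5 kcal/mol, is higher than that for the hydrogen member, 26.1 kcal/mol. The calculation also gives a barrier for the methyl member of 66.7 kcal/mol in electronic energy above the minimum at the reactant end of the path at B3LYP-D3(BJ)/def2-SVP in the gas phase. Beside it stands a barrier for the hydrogen member of 68.5 kcal/mol in electronic energy above the minimum at the reactant end of the path at B3LYP-D3(BJ)/def2-SVP in the gas phase.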